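How do I read this step from its structures, and how far can I carry what it shows to a further step of the same kind?

Start with the groups on the reacting atoms, in the step as drawn: `CC[C:5](C)=[N+:1]=[N-:9].CO[C:6]#[CH:4]>>CC[C@:5]1(C)[N:1]=[N:9][C:6](OC)=[CH:4]1`. The step drawn here, read from left to right, is a 1,3-dipolar cycloaddition of a diazo compound to an alkyne.

The diazo compound `CC[C:5](C)=[N+:1]=[N-:9]` carries a methyl group and an ethyl group on C5, and C5 is double-bonded to N1, which is in turn double-bonded to the end nitrogen N9. N1 bears the formal positive charge and N9 the formal negative charge. The alkyne `[CH:4]#[C:6]OC` has a methoxy group on C6 and a single hydrogen on C4, with the triple bond C4-C6 between them. On the product side stands one molecule, `CC[C@@:5]1(C)[CH:4]=[C:6](OC)[N:9]=[N:1]1`, with a ring of five atoms: C5, N1, N9, C6, C4. Two bonds are new: C5-C4 forms between the substituted carbon of the diazo compound and the hydrogen-bearing alkyne carbon, and N9-C6 forms between the end nitrogen and the methoxy-bearing carbon. C5-N1 drops to a single bond, and C4-C6 drops to a double bond. No pair of atoms loses its bond altogether, and neither nitrogen bears a formal charge in the product. C5 now carries four different partners, methyl, ethyl, N1 and C4, and the drawing gives it one configuration.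

The two levels differ in how the energy is computed, not in the structures: the geometries are those of B3LYP-D3(BJ)/def2-SVP; a reaction energy is the difference between the separate, relaxed molecules of the two sides; the comparison is of electronic energies in the gas phase. At B3LYP-D3(BJ)/def2-SVP this step's reaction energy is -66.0 kcal/mol; at ωB97M-V/def2-TZVP it is -69.5 kcal/mol; that is a shift of -3.5 kcal/mol. In this class, with 479 steps counted, the shift has a median of -2.4 kcal/mol, eight of ten from -4.2 kcal/mol to -0.6 kcal/mol; among those counted, this step lies inside that span. On a further step of the class, its reaction energy at B3LYP-D3(BJ)/def2-SVP less 2.4 kcal/mol stands for the one at ωB97M-V/def2-TZVP, with a margin of 1.8 kcal/mol, that span's farthest reach from its median; such a margin covers the move from one level to the other and says nothing of the error left at the second. This step by the rule: -66.0 kcal/mol less 2.4 kcal/mol comes to -68.4 kcal/mol; at ωB97M-V/def2-TZVP the calculation gives -69.5 kcal/mol, 1.1 kcal/mol away, inside the margin.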